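How high is the barrier of this step in two kinds of calculation, and what can I allow for on a next step like it?

Let us read the drawing before anything else: `C[N:8](C)[C@@H:3](C)[CH2:6][O:4]N>>C[N:8](C)[CH2:6][C@@H:3](C)[O:4]N`. The bonds that change in this step: a carbon-nitrogen bond forms, a carbon-oxygen bond forms, a carbon-nitrogen bond breaks and a carbon-oxygen bond breaks; the members of its class, steps that start from one molecule, drawn from two public data sets and recomputed here, share this pattern. For the class it counts which bonds change and which of them share an atom, nothing else in the molecule; no member has more than 10 non-hydrogen atoms.

Now look at what sits on the reacting atoms of the reactant, `C[C@@H:3]([CH2:6][O:4]N)[N:8](C)C`. The molecule is a chain of three carbons: a methyl carbon, then C3, then C6. C3 is a stereocentre as drawn, and it carries one hydrogen, the methyl group and N8. N8 is the nitrogen of a dimethylamino group: it bears two methyl groups and no hydrogen. C6 is a methylene carbon next to C3, and it carries O4. O4 in turn carries an amino group, which gives the reactant an oxygen-nitrogen link at the end of the chain. In this step C3-N8 breaks and C6-O4 breaks; in the same step C6-N8 forms and C3-O4 forms. At the saddle point the reacting atoms C3, C6, O4 and N8 form a ring of four atoms. The product, `C[C@H:3]([CH2:6][N:8](C)C)[O:4]N`, is an isomer of the reactant: C6 now bears N8 with its two methyl groups, and C3 now bears O4 with its amino group.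

Counted from the minimum at the reactant end of the path: electronic energies, gas phase, geometries from B3LYP-D3(BJ)/def2-SVP throughout. +0.6 kcal/mol: by so much this step's barrier moves from B3LYP-D3(BJ)/def2-SVP, 79.3 kcal/mol, to ωB97M-V/def2-TZVP, 79.9 kcal/mol. Of its class 107 steps are computed alike: for them that move has a median of +1.4 kcal/mol, and eight of ten lie between -1.9 kcal/mol and +6.9 kcal/mol: this step lies inside that span. The class moves by +1.4 kcal/mol in the median, by less than its allowance; on a single step the median may help or not; what carries over to a next step computed alike is the barrier at B3LYP-D3(BJ)/def2-SVP plus the class's median, with an allowance of 5.5 kcal/mol, as an estimate of the barrier at ωB97M-V/def2-TZVP: eight of ten or more of the counted steps lay inside. Left as it stands, this step's 79.3 kcal/mol at B3LYP-D3(BJ)/def2-SVP lies 0.6 kcal/mol from its barrier at ωB97M-V/def2-TZVP; adding the median gives 80.7 kcal/mol and leaves 0.8 kcal/mol: within the allowance; for this one step adding the median widens the miss. This step is itself among the 107 steps counted.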